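Start with what stands on the atoms that react. In the diene `CS/[CH:5]=[CH:2]/[CH:8]=[CH2:6]` the terminal carbon C5 carries a methylthio group, with the sulfur bonded directly to it. The other terminus, C6, is a methylene end with no substituent, and the inner carbons C2 and C8 each carry one hydrogen. In the dienophile `N#C/[CH:9]=[CH:1]/C#N` each of the two alkene carbons, C9 and C1, carries one cyano group, and the two groups stand trans across the double bond. The dienophile is symmetric as drawn.

Which bonds change? Two new bonds form, C6-C9 and C5-C1, and the reacting atoms make a ring of six atoms at the transition state. C6-C8 and C2-C5 drop to single bonds, C8-C2 rises to a double bond, and C9-C1 drops to a single bond.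

Where do the two paths part? They make the same bonds and differ in the configuration of the product. Path 1 leads to `CS[C@H:5]1[CH:2]=[CH:8][CH2:6][C@@H:9](C#N)[C@@H:1]1C#N` and path 2 leads to `CS[C@@H:5]1[CH:2]=[CH:8][CH2:6][C@@H:9](C#N)[C@@H:1]1C#N`. The two drawn products differ at C5, the carbon that bears the sulfur, and agree at C9 and C1.

Which of the two should have the lower barrier? The forecaster reasoned that the methylthio group and the cyano group on C1 would end up cis across C5-C1 on path 2. The forecaster expected attractive contacts between that cyano group and the polarizable sulfur to help on that path. On path 1 the cyano group on C1 was thought to have no such stabilizing partner. The forecaster expected that path 2 would have the lower barrier.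

Energies are given in electronic energy at ωB97M-V/def2-TZVP//B3LYP-D3(BJ)/def2-SVP in the gas phase, unless something else is named, and a barrier is counted from the separated molecules. On the question of the barriers, the blind forecast that path 2 would have the lower barrier does not hold: the barrier in electronic energy above the separated molecules at ωB97M-V/def2-TZVP//B3LYP-D3(BJ)/def2-SVP in the gas phase on path 2, 12.9 kcal/mol, and that on path 1, 13.3 kcal/mol, are about the same.

How far have the new bonds come at each saddle point? Charges are IAO charges and bond orders are Wiberg bond orders in the IAO basis, at B3LYP-D3(BJ)/def2-SVP. The optimised structure has 2.03 Å for C6-C9 and 2.49 Å for C5-C1 at the transition state of path 1. At the transition state of path 1, C6-C9 is further along than C5-C1. The rival structure has 2.09 Å for C6-C9 and 2.38 Å for C5-C1 at the transition state of path 2, and C6-C9 is further along than C5-C1 at the transition state of path 2. For the position along the path, the transition state is early in both paths.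

Do the barriers separate the two paths? Set side by side, the barrier in electronic energy above the separated molecules at ωB97M-V/def2-TZVP//B3LYP-D3(BJ)/def2-SVP in the gas phase of path 1 and that of path 2 lie 0.4 kcal/mol apart, which counts as about the same. On these energies, path 2 and path 1 lie too close to name a winner.

What differs between the two transition states? Take the new bond at the methylene end, where C6-C9 at the transition state of path 1, 2.03 Å, is shorter than that bond at the transition state of path 2, 2.09 Å. At the end that bears the sulfur, C5-C1 at the transition state of path 2, 2.38 Å, is shorter than that bond at the transition state of path 1, 2.49 Å. On the four carbons that react, the two paths are about the same in the charge on C6, the charge on C5, the charge on C9 and the charge on C1, all at the transition state.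

Now the products, where the reaction energy in electronic energy between the separate, relaxed molecules of the two sides at ωB97M-V/def2-TZVP//B3LYP-D3(BJ)/def2-SVP in the gas phase on path 2, -46.7 kcal/mol, is lower than that on path 1, -45.4 kcal/mol. A final look goes to the barriers at the geometry's own level, where the barrier in electronic energy above the separated molecules at B3LYP-D3(BJ)/def2-SVP in the gas phase on path 2, 6.5 kcal/mol, and that on path 1, 6.6 kcal/mol, are about the same.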